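What does the step below cost, counted from the molecules that enter it, and what has to happen at its saddle point to incur that cost?

The step as drawn is `C[Si:4]Cl.C[SiH:2](C)C1CC1>>C[Si@@H:4](Cl)[Si:2](C)(C)C1CC1`. The step drawn here, read from left to right, is an insertion of a silylene into the Si-H bond of a hydrosilane. The silylene in this step bears a chlorine atom on its silicon. To keep the two molecules apart by name, partner A is `C[Si:4]Cl`, which bears Si4, and partner B is `C[SiH:2](C)C1CC1`, which bears Si2 and H2.

Start with the atoms. Si4 bears a methyl group and the chlorine atom, and those two groups are all that stand on it as drawn. Si2 bears two methyl groups, a cyclopropyl group and H2. In the product, Si4 bears its methyl group, its chlorine atom, the former H2 and Si2. Two bonds form and one breaks: Si4-Si2 forms, Si4-H2 forms and Si2-H2 breaks.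

This raises several questions. Does anything stand between the two ends of the path as an intermediate? The path has a single stage. What does the saddle point look like, then? The optimised structure has lengths of 2.43 Å for Si4-Si2 and 1.65 Å for Si4-H2 and 1.79 Å for Si2-H2 at the transition state. To judge those lengths, the ends of the path are needed. The old bond starts with Si2-H2 measuring 1.55 Å at the reactant end of the path. The new bonds finish with Si4-Si2 measuring 2.34 Å at the product end of the path and Si4-H2 measuring 1.49 Å.

Lengths alone leave open how far each bond has come. The charges are IAO charges and the bond orders are of Wiberg's kind, in the IAO basis, at B3LYP-D3(BJ)/def2-SVP. How do the two bonds to H2 compare? At the transition state, Si4-H2 and Si2-H2 are about equally far along. Where does the saddle point lie between the two ends? On average the three forming and breaking bonds stand at 55% of their change in bond order at the transition state, and the transition state is central.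

Which partner supplies electrons on the way there? Partner B has given up 0.17 e of charge at the transition state, and partner A has taken up 0.17 e of charge at the transition state. On the orbital side, the gap from the HOMO of partner B to the LUMO of partner A at B3LYP-D3(BJ)/def2-SVP, 5.0 eV, is smaller than the gap from the HOMO of partner A to the LUMO of partner B at B3LYP-D3(BJ)/def2-SVP, 7.7 eV. The atom in transit deserves its own check: the calculation places -0.17 e on H2 at the reactant end of the path and -0.09 e on H2 at the transition state.

Now the energies, and first their terms: unless something else is named, an energy here is an electronic energy at M06-2X/def2-TZVP on geometries from B3LYP-D3(BJ)/def2-SVP in the gas phase and a barrier is counted from the separated molecules. What does it cost to bend each partner into its shape at the saddle point? The electronic distortion energy of partner A at B3LYP-D3(BJ)/def2-SVP in the gas phase, 1.7 kcal/mol, is smaller than that of partner B, 24.6 kcal/mol. Against that cost stands an electronic interaction energy of -26.7 kcal/mol between the two distorted partners at the transition state at B3LYP-D3(BJ)/def2-SVP in the gas phase.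

So how high is the barrier? The calculation gives a 0.1 kcal/mol barrier above the separated molecules, in electronic energy at M06-2X/def2-TZVP//B3LYP-D3(BJ)/def2-SVP in the gas phase. The step has a second starting point, for which the computed value is an 8.5 kcal/mol barrier above the complex of the two partners, in electronic energy at M06-2X/def2-TZVP//B3LYP-D3(BJ)/def2-SVP in the gas phase. And where does the step end? It closes with a reaction energy of -43.3 kcal/mol between the separate, relaxed molecules of the two sides, in electronic energy at M06-2X/def2-TZVP//B3LYP-D3(BJ)/def2-SVP in the gas phase.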